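Here is the problem for today: take the ring closure `C=[C:3]=[N:1][C:9](N)=[C:6](C)C>>C=[C:3]1[N:1]=[C:9](N)[C:6]1(C)C`, treated at B3LYP-D3(BJ)/def2-SVP in the gas phase. What is the barrier, as electronic energy counted from the minimum at the reactant end of the path? And what is the length of the forming bond at the transition state?

Start with the drawn structures. In `C=[C:3]=[N:1][C:9](N)=[C:6](C)C` you see an open chain running C3, N1, C9, C6. In `C=[C:3]1[N:1]=[C:9](N)[C:6]1(C)C` the two ends of that chain are joined, so a ring of four atoms closes. Which bonds change? C6-C3 forms. C9-C6 drops to a single bond, C9-N1 rises to a double bond, and N1-C3 drops to a single bond.

Does all this happen in one go? At this level, the path runs in one stage. What moves at the saddle point? The calculation gives a single imaginary frequency of 481i cm-1, and C6-C3 makes up 100% of the motion in the imaginary mode. How much of the new bond is there? C6-C3 has come 40% of the way from its reactant to its product Wiberg bond order at the transition state, and the transition state is early. Where does the path end in energy? This level gives a reaction energy of -10.8 kcal/mol in electronic energy between the minima at the two ends of the path.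

Now the two numbers you were asked for, as this level of theory gives them.

To sum up, the barrier is 29.7 kcal/mol in electronic energy, counted from the reactant, at B3LYP-D3(BJ)/def2-SVP in the gas phase. At the saddle point C6-C3 is 2.18 Å.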